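The forecaster could see the two drawn structures, the list of bonds that change, and the method to be used. It could see no energy, no distance and no geometry of the saddle point. The reactant is `C=[C:7]=[CH:6][NH:9][O:1][CH3:4]` and the product is `C=[C:7](/[CH:6]=[NH+:9]\[O-:1])[CH3:4]`. Read side by side, the drawings say what has to happen to the methyl group. C4-O1 breaks and C4-C7 forms. C4, O1, N9, C6 and C7 are the five atoms that make up the ring of the transition state.

The forecaster reasoned that a methyl group has no lone pair and no pi system to help its own transfer. It expected the carbon to be held between its old and new partners with both partial bonds long. The forecaster thought that a ring of five atoms could not give the straight-line arrangement such a transfer would want, and it expected this to add to the cost. The forecaster judged the product side to be much the more stable one. It argued that the weak nitrogen-oxygen single bond would take on partial double character, that the cumulated double bonds would become a conjugated system, and that a carbon-oxygen bond would be traded for a carbon-carbon bond. The forecaster held that methyl transfers tend to be symmetric, and on balance it guessed a central transition state. It expected the breaking bond to be stretched and the forming bond to be the longer of the two. For the height of the barrier the forecaster reasoned from the awkward five-atom ring and from the lack of any helping group on the migrating carbon.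

Now the geometry of the saddle point, where the calculation gives lengths of 2.37 Å for C4-C7 and 2.09 Å for C4-O1 at the transition state. For what follows, the charges are IAO charges and the bond orders are of Wiberg's kind, in the IAO basis, at B3LYP-D3(BJ)/def2-SVP on the data set's geometries. On how far each of the two bonds at the methyl carbon has changed: C4-C7 has made 35% of its change in bond order at the transition state, and C4-O1 has made 52% of its change in bond order. The calculation also finds that on average the two forming and breaking bonds stand at 44% of their change in bond order, with a synchronicity of 0.81 at the transition state. The backbone of the ring shows N9-C6 with a bond order of 1.26 at the transition state, N9-O1 with a bond order of 1.20 and C6-C7 with a bond order of 1.54.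

That leaves the question of how high the saddle point stands. On conventions, energies are given in electronic energy at B3LYP-D3/TZVP in the gas phase, unless something else is named, and a barrier is counted from the reactant as the data set optimised it on its own. The energies are the RGD1 data set's own, at B3LYP-D3/TZVP; the set assigned the saddle point to this reaction with a trained classifier and reports no path followed from it at a DFT level; bond orders and charges are ours, at B3LYP-D3(BJ)/def2-SVP on the data set's geometries. For the forward step the calculation gives a barrier of 48.5 kcal/mol in electronic energy at B3LYP-D3/TZVP in the gas phase (above the reactant as the data set optimised it on its own). For the balance between the two sides it gives a reaction energy of -30.2 kcal/mol in electronic energy at B3LYP-D3/TZVP in the gas phase (between the molecules of the two sides, each as the data set optimised it on its own). The way back has a 78.7 kcal/mol reverse barrier in electronic energy at B3LYP-D3/TZVP in the gas phase (above the product as the data set optimised it on its own).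

The verdicts can be taken one at a time. On the position of the saddle point, the blind forecast that the transition state would be central holds: the saddle point is central. On the new carbon-carbon contact, the blind forecast of 2.15 Å for C4-C7 at the transition state came out 0.22 Å too short. On the carbon-oxygen contact, the forecast of 1.95 Å for C4-O1 came out 0.14 Å too short, which counts as a hit. On the energy, the blind forecast of 40.0 kcal/mol for the barrier in electronic energy at B3LYP-D3/TZVP in the gas phase (above the reactant as the data set optimised it on its own) came out 8.5 kcal/mol too low.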